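Reading off `O=[C:6]([CH:4]=[N+:8]=[N-:9])[CH2:5]C(F)F>>[N:9]#[N:8].O=[C:6]=[CH:4][CH2:5]C(F)F`: on the left, C6 is the carbonyl carbon, and its neighbour C4 carries one hydrogen and the diazo group, with N8 bonded to C4 and N9 terminal. The other neighbour of C6 is C5, a methylene carbon bearing the difluoromethyl group. The step drawn here, read from left to right, is a Wolff rearrangement. C4-N8 breaks, and the two nitrogens leave as `[N:9]#[N:8]`, in which N8-N9 is a triple bond. C5-C6 breaks and C5-C4 forms, which moves the methylene carbon from C6 onto C4. C6-C4 rises to a double bond. What is new in the product `O=[C:6]=[CH:4][CH2:5]C(F)F` is the ketene unit: C6 is double-bonded to both the oxygen and C4, and C4 bears C5 and one hydrogen. Geometries from B3LYP-D3(BJ)/def2-SVP; on them electronic energies in the gas phase, barriers from the reactant at its lowest located minimum. From B3LYP-D3(BJ)/def2-SVP to B3LYP-D3(BJ)/def2-TZVP this step's barrier goes from 44.6 kcal/mol to 38.9 kcal/mol: by -5.7 kcal/mol. Computed alike, 110 steps of its class show a median move of -5.7 kcal/mol; between -6.2 kcal/mol and -4.9 kcal/mol fall eight of ten moves: this step lies inside that span. On a next step computed alike the B3LYP-D3(BJ)/def2-SVP barrier and the class's median together estimate the barrier that B3LYP-D3(BJ)/def2-TZVP would give, allowance 0.8 kcal/mol: eight of ten or more of the steps counted came within the allowance. Left as it stands, this step's 44.6 kcal/mol at B3LYP-D3(BJ)/def2-SVP lies 5.7 kcal/mol from its barrier at B3LYP-D3(BJ)/def2-TZVP; once the median is added the distance is 0.0 kcal/mol (the sum: 38.9 kcal/mol): within the allowance. This step is itself among the 110 steps counted.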